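`C[C:3]#[CH:7].C1CC1[S:5][OH:9]>>C/[CH:3]=[CH:7]/[S@:5](C1CC1)=[O:9]`

`C[C:3]#[CH:7].CC(=O)OC[S:5][OH:9]>>CC(=O)OC[S@@:5](/[CH:7]=[CH:3]/C)=[O:9]`

Read from left to right, both reactions drawn here are of one class: each is a syn addition of a sulfenic acid to an alkyne over five centres, giving the vinyl sulfoxide.

Propyne is the alkyne in both the cyclopropyl member and the acetoxymethyl member: C3 carries the methyl group, C7 is the terminal carbon with its own hydrogen, and a triple bond joins the two. The other molecule in each reaction is a sulfenic acid, in which S5 carries one organic group and a hydroxyl group made up of O9 and H9. The bond changes are common to both reactions. O9-H9 breaks, C3-H9 forms, C7-S5 forms, C3-C7 drops to a double bond, and S5-O9 rises to a double bond as drawn. O9 stays on S5 as the sulfoxide oxygen. The one group that is changed is the substituent on S5, and it stands directly on an atom that gains a bond. In the cyclopropyl member, S5 is bonded to a carbon of a three-membered ring. In the acetoxymethyl member, S5 is bonded to a methylene carbon that bears the alkoxy oxygen of an acetate ester. Each product is a propenyl sulfoxide that keeps its member's group on S5. As drawn, the methyl group on C3 and S5 on C7 stand on opposite sides of the double bond.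

Electronic energy and the level B3LYP-D3(BJ)/def2-SVP apply to every barrier here; the zero of both barriers is the separated molecules; one set of geometries, from the gas phase, serves both media; gaps of 1.0 kcal/mol or less are left uncalled.

The cyclopropyl member's barrier stands at 11.8 kcal/mol and the acetoxymethyl member's at 17.7 kcal/mol in the gas phase: the two lie 5.9 kcal/mol apart, and the cyclopropyl member has the lower barrier.

The cyclopropyl member comes to a barrier of 13.9 kcal/mol in a conductor-like polarizable continuum model of toluene, the acetoxymethyl member to one of 18.8 kcal/mol; the gap is 4.9 kcal/mol, and the lower barrier is the cyclopropyl member's.

Between the gas phase and the conductor-like model of toluene the two barriers move by +2.1 kcal/mol (the cyclopropyl member) and +1.1 kcal/mol (the acetoxymethyl member); taken as the acetoxymethyl member's barrier less the cyclopropyl member's, the gap is +5.9 kcal/mol in the gas phase and +4.9 kcal/mol in the conductor-like model of toluene, a move of 1.0 kcal/mol.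

With 274 pairs of 197 reactions of this class counted, by size, the median move is 1.8 kcal/mol for a barrier and 0.2 kcal/mol for a gap, and eight gaps of ten move by 0.4 kcal/mol or less; among the 119 pairs with a called gap in the gas phase the order is the same in the conductor-like model of toluene for 111, the other way round for none and too close to call for 8; the count takes in this pair too.

Where a further pair of the class comes in, carry the gap over from the gas phase to the conductor-like model of toluene unchanged and allow 0.4 kcal/mol, which covers eight cases of ten; a single barrier is another matter: its median move, 1.8 kcal/mol, is at least twice the gap's, 0.2 kcal/mol; the 0.4 kcal/mol comes from the spread of the gaps' moves and says nothing of the error of the continuum model.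

The gap of this pair moves by 1.0 kcal/mol, which lies beyond the 0.4 kcal/mol that covers eight cases of ten; and the order stands: the lower barrier is the cyclopropyl member's in the gas phase and in the conductor-like model of toluene.

How often such an estimate holds was counted on some computed cases of the class; for further cases it may hold less often.

On the same geometries the more reliable ωB97M-V/def2-TZVP gives gas-phase barriers of 19.0 kcal/mol for the cyclopropyl member and 23.9 kcal/mol for the acetoxymethyl member.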